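What could the forecaster see, and what was hidden from it? It saw two drawn molecules, the product, and the list of bonds that change. It saw no energy, no distance and no bond order. To fix the names: partner A is `[O-:2][N+:9]#[C:5]C(F)(F)F`, which bears O2, C5 and N9, and partner B is `CO/[CH:8]=[CH:4]/C#N`, which bears C4 and C8. In partner A a trifluoromethyl group sits on C5, and the chain runs on through N9 to O2, with a formal positive charge on N9 and a formal negative charge on O2. In partner B a methoxy group stands on C8 and a cyano group on C4. The product is a ring of five atoms, closed by two new bonds: C5-C4 forms and O2-C8 forms.

From this the forecaster reasoned about polarity. It thought that the methoxy group should push electron density onto C4. It reasoned that the trifluoromethyl group would leave C5 hungry for electrons. The carbon-carbon contact was therefore expected to be the tighter of the two at the saddle point, and the oxygen-carbon contact was expected to stay the longer one. For the barrier, the forecaster argued that the orbitals of the two partners should suit each other, so that the electronic part would be small. It thought that the cost of bringing two molecules together should make up the main part of the free energy of activation. Finally, the forecaster judged that the gain of two sigma bonds should make the reaction strongly exergonic, and it concluded that the transition state should therefore be early, with both new bonds still long.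

What has to be known to test this? To begin with, the geometry of the saddle point, where the reacting atoms form a ring of five atoms. The optimised structure has C5-C4 measuring 2.19 Å at the transition state. The forecast of 2.15 Å for C5-C4 came out 0.04 Å too short, which counts as a hit. How wide is the other gap? The same structure shows O2-C8 measuring 2.46 Å. On that distance, the forecast of 2.45 Å for O2-C8 came out 0.01 Å too short, which counts as a hit. For scale, the path ends with C5-C4 measuring 1.52 Å at the product end of the path and O2-C8 measuring 1.45 Å.

A distance alone says nothing about how much bonding is there, and a second yardstick is needed. A definition comes before it: by bond order is meant the Wiberg bond order in the IAO basis, by charge the IAO charge, at B3LYP-D3(BJ)/def2-SVP. With that yardstick, C5-C4 has made 30% of its change in bond order at the transition state, and O2-C8 has made 19% of its change in bond order. Is the motion across the saddle point shared evenly? In the calculation C5-C4 makes up 70% of the stretching of the two forming bonds in the imaginary mode. As for the sequence, along the path O2-C8 lags behind C5-C4, and along the path the bonds change in one stage. Which way does charge move between the partners? The computed populations say that partner A has taken up 0.11 e of charge at the transition state. And where on the way from reactants to product does the saddle point stand? On average the two forming bonds stand at 25% of their change in bond order at the transition state. The blind forecast that the transition state would be early holds: the transition state is early.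

What remains is the height, and an energy means nothing until its convention is fixed: unless something else is named, an energy here is a free energy (harmonic, 1 M) at B3LYP-D3(BJ)/def2-TZVP on geometries from B3LYP-D3(BJ)/def2-SVP in the gas phase, and a barrier is counted from the separated molecules. How much does ring closure release? The calculation finds a reaction energy of -21.6 kcal/mol in free energy (harmonic, 1 M) between the separate, relaxed molecules of the two sides at B3LYP-D3(BJ)/def2-TZVP//B3LYP-D3(BJ)/def2-SVP in the gas phase. And how high is the climb? It comes out as a barrier of 21.9 kcal/mol in free energy (harmonic, 1 M) above the separated molecules at B3LYP-D3(BJ)/def2-TZVP//B3LYP-D3(BJ)/def2-SVP in the gas phase. The blind forecast of 17.0 kcal/mol for the barrier in free energy (harmonic, 1 M) above the separated molecules at B3LYP-D3(BJ)/def2-TZVP//B3LYP-D3(BJ)/def2-SVP in the gas phase came out 4.9 kcal/mol too low. For steps of this kind the more reliable ωB97M-V/def2-TZVP puts the reaction energy about 12 kcal/mol lower than B3LYP-D3(BJ)/def2-TZVP does, which would make it about -34 kcal/mol in free energy for this step.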